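`C[C:7](O)=[O:6].C1C[CH2:2][CH2:9][NH:5]1`

Student: If a paper quotes a barrier for this step, how much does the number depend on the level at which it was evaluated?

Begin with the ring in which the bonds change. At the saddle point the reacting atoms form a ring of six: C7, O6, H5, N5, C9 and C2. The two molecules that enter are `C[C:7](O)=[O:6]` and `C1C[CH2:2][CH2:9][NH:5]1`. In the amine, N5 carries H5 and is bonded to C9, and C9 is bonded to C2. In the acid, C7 is doubly bonded to O6.

Go round the ring bond by bond. C7-C2 forms, so the carbonyl carbon picks up a carbon chain. O6-H5 forms while N5-H5 breaks, and the hydrogen passes from nitrogen to oxygen. C2-C9 breaks, which opens the five-membered amine. C9-N5 rises to a double bond, and C7-O6 drops to a single bond. What comes out is a single open chain, `C[C:7](O)([OH:6])[CH2:2]CC[N:5]=[CH2:9]`, with a methylene imine at one end and a carbon bearing two hydroxyl groups at the other.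

Two bonds form and two break in the same step. How high is the saddle point above the two molecules, and what does a change of level do to that height? One convention is needed for the energies: unless something else is named, an energy here is an electronic energy at B3LYP-D3(BJ)/def2-SVP in the gas phase, and a barrier is counted from the separated molecules.

The structures were optimised at B3LYP-D3(BJ)/def2-SVP, and each of the other levels was then applied to those structures. Take the shifts first, starting with the dispersion term of the geometry's own level: at B3LYP-D3(BJ)/def2-SVP, in electronic energy, the D3(BJ) dispersion term lowers the barrier, counted from the separated molecules, by 8.2 kcal/mol. Next comes a change of both functional and basis set: going from B3LYP-D3(BJ)/def2-SVP to M06-2X/def2-TZVP//B3LYP-D3(BJ)/def2-SVP, in electronic energy in the gas phase, raises the barrier, counted from the separated molecules, by 8.4 kcal/mol. For the remaining level, going from B3LYP-D3(BJ)/def2-SVP to ωB97M-V/def2-TZVP//B3LYP-D3(BJ)/def2-SVP, in electronic energy in the gas phase, raises the barrier, counted from the separated molecules, by 10.2 kcal/mol.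

Now the barriers themselves, in the same order of levels: keeping the structures of the saddle point and of the minima on both sides as B3LYP-D3(BJ)/def2-SVP gave them, the barrier in electronic energy above the separated molecules in the gas phase is 68.3 kcal/mol at B3LYP-D3(BJ)/def2-SVP, 76.6 kcal/mol at B3LYP/def2-SVP, 76.8 kcal/mol at M06-2X/def2-TZVP and 78.5 kcal/mol at ωB97M-V/def2-TZVP.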